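`CC(=O)c1cc[c:2](-[c:9]2[n:7][o:4][c:6](=O)[o:8]2)o1`

What sits on the atoms that react? C2 is a ring carbon of a furan. It is bonded to the furan oxygen and to a ring carbon that bears hydrogen, and its third bond runs to C9 of a second ring. The other carbon next to the furan oxygen carries an acetyl group, and none of the bonds of that group changes.

What is the second ring? It is a five-membered ring of two carbons, two oxygens and one nitrogen. Going round it from C9, the atoms are N7, O4, C6 and O8, and O8 is bonded back to C9. C6 carries a carbonyl oxygen outside the ring, which gives it three oxygen neighbours. No labelled atom carries hydrogen, and every species is drawn without formal charges.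

What does the whole step look like as drawn? With these labels it reads `CC(=O)c1cc[c:2](-[c:9]2[n:7][o:4][c:6](=O)[o:8]2)o1>>CC(=O)c1cc[c:2]([N:7]=[C:9]=[O:8])o1.O=[C:6]=[O:4]`.

As drawn, from left to right, this step is a loss of carbon dioxide from a dioxazolone to an isocyanate (the Lossen type).

Which bonds break? There are three: C2-C9, which ties the furan to the second ring, and N7-O4 and C6-O8, which both lie inside that ring. Cutting the ring at these two places divides it into a fragment of N7, C9 and O8 and a fragment of O4, C6 and the carbonyl oxygen.

Which bond forms? There is one, C2-N7. The furan ring stays as drawn, and C2 now bears a nitrogen in the place of a carbon.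

What is new in the products? In `CC(=O)c1cc[c:2]([N:7]=[C:9]=[O:8])o1`, the chain from N7 through C9 to O8 is an isocyanate group on the furan, and C9-O8 rises to a double bond. The other product is `O=[C:6]=[O:4]`: C6 keeps its carbonyl oxygen, and O4-C6 rises to a double bond.

In this class one molecule passes through the saddle point; level, geometries and harmonic frequencies: B3LYP-D3(BJ)/def2-SVP; an ideal gas, 298.15 K, 1 atm; barriers count from the reactant at its lowest located minimum. The Gibbs free energy of activation is the electronic barrier plus the changes in zero-point energy and thermal enthalpy, plus the entropy term, which is minus the temperature times the change in entropy. In electronic energy 40.8 kcal/mol, in free energy 36.7 kcal/mol: this reaction's correction comes to -4.1 kcal/mol. By itself the entropy term is -1.7 kcal/mol: on one molecule's way to the saddle point, translation and nearly all rotation stay as they were. Over 233 counted reactions of the class: a median of -4.2 kcal/mol, -4.8 kcal/mol to -3.7 kcal/mol for four in five; here it lies inside that range. For a further reaction of the class: its electronic barrier less 4.2 kcal/mol, margin 0.6 kcal/mol: enough in at least four of five counted reactions. What the median correction gives here, 36.6 kcal/mol, misses the computed 36.7 kcal/mol by 0.1 kcal/mol: inside the margin.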